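Which bonds form and break here? `[CoH:1]<-1(<-[CH2:5]=[CH:3]1C[C@H]1[C@H](OC)[C@@H](OC)[C@H]2[C@@H](CO[C@@H](c3ccccc3)O2)O1)(<-[C-]#[O+])(<-[C-]#[O+])<-[P:2](C)(C)C>>[Co:1](<-[C-]#[O+])([C@@H:3](C[C@H]1[C@@H]([C@@H](OC)[C@@H]2O[C@@H](OC[C@H]2O1)c1ccccc1)OC)[CH3:5])(<-[C-]#[O+])<-[P:2](C)(C)C`. C5-H1 forms while Co1-H1 and Co1-C5 turn into an agostic contact. What happens here is a hydride shift from cobalt to the end carbon of a bound alkene. What sits on the metal? At the start Co1 bears trimethylphosphine and two carbon monoxide ligands. Co1 also holds H1 and the alkene of C3 and C5, and C3 carries a side chain ending in a sugar ring with methoxy groups and a benzylidene acetal. Is C5 ready for H1? The alkene starts turned across the bond from Co1 to H1 and must line up on the way. Where does the phosphine stand? At the start P2 stands opposite H1 on Co1, and at the end it stands beside H1. At the finish C3 is bonded to Co1 and C5 has become a methyl group. It is not drawn, but at the end H1 and C5 are still held by Co1, an agostic contact. This is a single step of the cycle, from a complex treated as formed. The complex was treated as a singlet throughout. Both energies and geometries were produced by the neural network potential OrbMol v2; OrbMol v2 imitates ωB97M-V/def2-TZVPD, and a small network trained at this level on like steps corrected geometries and energies alike. Forms with the ligands rearranged were not computed, and no other reactive group of the molecule was tried.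

The forecaster had the structures, the type of step, the method and a remark on the start, and no number. The forecaster reasoned that the alkene had to turn until C5 reached H1, at the price of some electron flow from the metal into the alkene, and it judged that this turning, with the bending of H1 away from the phosphine, made up most of the barrier. It expected hydride migration on a late metal to run easily, since H1 moves with an orbital that has no fixed direction, and it reasoned that the phosphine helped a little by making H1 more hydridic. It judged that placing the metal on the substituted carbon C3 added strain from the bulky sugar side chain, and on that count it expected a moderate barrier. For the final form the forecaster pictured an electron-poor secondary alkyl that kept a beta agostic contact from the new methyl group, possibly with H1 itself, and perhaps some support from a nearby ether oxygen. It judged that the new bonds only partly repaid the lost alkene hold and the unsaturation, and it expected a slightly uphill step. It also expected an early saddle point, with Co1-H1 stretched only modestly and C5-H1 still long.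

Counting starts at the first minimum, in gas-phase electronic energy. The step crosses a barrier of 8.8 kcal/mol. The path began from a single starting conformer. The forecast of 11.0 kcal/mol for the barrier ended up 2.2 kcal/mol too high. Is the finish uphill? Counted from the start, the final form is 1.5 kcal/mol higher. On the end minus the start the forecaster offered 4.0 kcal/mol, which is 2.5 kcal/mol too high. The same top costs 7.3 kcal/mol for the reverse step. Zero-point energy is not part of the electronic energies, while a hydrogen moves in this step.

How far has the hydrogen travelled at the top? C5-H1 passes from 1.65 Å at the top to 1.16 Å at the finish. For C5-H1 in the transition state the forecast stood at 1.70 Å, 0.05 Å too long. And the bond it leaves? At the top Co1-H1 measures 1.49 Å; it is 1.46 Å at the outset and 1.74 Å at the finish. For Co1-H1 at the saddle the forecast stood at 1.52 Å, 0.03 Å too long. What about the hold of the metal on C5? Co1-C5 is 2.11 Å at the top, against 2.06 Å at the outset and 2.20 Å at the finish. What of the alkene itself? At the outset C3-C5 is 1.40 Å, at the top 1.40 Å, at the finish 1.50 Å. And C3 on the metal? At the top Co1-C3 is 2.07 Å, at the finish 1.96 Å. You can picture the top by its angles: the angle C3-Co1-H1 is 88° at the top, and the angle Co1-H1-C5 measures 84° at the top. What does the phosphine do? Co1-P2 reads 2.17 Å at the top, against 2.22 Å at the outset and 2.20 Å at the finish. The calculation did not choose which carbon ends on cobalt; the drawing set it.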